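The forecaster thought of one hydrogen on the move when it saw `COC[C:3](=[O:8])[C:9]1=[C:6]([CH3:7])CCCC1>>COC/[C:3]([OH:8])=[C:9]1\CCCC[C:6]1=[CH2:7]`. The step drawn here, read from left to right, is a [1,5] sigmatropic shift of hydrogen from a methyl group, cis to the carbonyl group, to the oxygen of an enone or enal, giving a dienol. In the drawing on the left, C3 carries the carbonyl oxygen O8 and a methoxymethyl group, and it is joined to C9. C9 is double-bonded to C6, and C6 bears the methyl carbon C7, which holds H7. On the right, O8 carries the former H7, and C7 has become a methylene end. The carbocycle has six members on both sides of the arrow. H7-C7 breaks and H7-O8 forms. Read from the drawn structures, C7-C6 rises to a double bond and C9-C3 rises to a double bond, while C6-C9 drops to a single bond and C3-O8 drops to a single bond.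

The forecaster reasoned that H7, C7, C6, C9, C3 and O8 would close a cyclic transition state. It judged that this ring would be comfortable in its geometry and allowed by its orbitals. It reasoned that a price would remain, since a carbon-hydrogen bond would have to be nearly broken with the oxygen-hydrogen bond only partly made. The forecaster argued that C7 would give no help, mistaking it for a plain methyl carbon with no acidifying group, when in fact the carbonyl group acidifies its hydrogens through the conjugated double bond. It assumed that the ring holding C6 and C9 would ease the approach to the cyclic geometry. It expected a good acceptor oxygen at the far end to lower the cost slightly. The forecaster concluded that these opposing points would fix one figure for the barrier.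

The forecaster reasoned that the dienol would be less stable than the conjugated ketone, since a carbon-oxygen double bond would be traded for a carbon-carbon double bond. It thought that an uphill step would push the transition state toward the product. It expected H7-C7 to be stretched beyond a typical half-broken distance. H7-O8 should already be fairly short at that point. The forecaster concluded that the transition state would be late, with H7 closer to O8 than to C7.

How high does the path climb? Unless something else is named, barriers are counted from the reactant at its lowest located minimum and given in electronic energy with zero-point energy, in the gas phase, at ωB97M-V/def2-TZVP//B3LYP-D3(BJ)/def2-SVP. The calculation gives a barrier that comes to 28.8 kcal/mol in electronic energy with zero-point energy above the reactant at its lowest located minimum at ωB97M-V/def2-TZVP//B3LYP-D3(BJ)/def2-SVP in the gas phase. The blind forecast of 38.0 kcal/mol for the barrier in electronic energy with zero-point energy above the reactant at its lowest located minimum at ωB97M-V/def2-TZVP//B3LYP-D3(BJ)/def2-SVP in the gas phase came out 9.2 kcal/mol too high. Over the step as a whole, the computed figure is an 11.3 kcal/mol reaction energy in electronic energy with zero-point energy between the reactant and the product, each at its lowest located minimum at ωB97M-V/def2-TZVP//B3LYP-D3(BJ)/def2-SVP in the gas phase.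

What does the path look like between its two ends? The path runs in one stage. The saddle point has a single imaginary frequency of 1717i cm-1. Within that mode, H7-O8 makes up 53% of the stretching of the two forming and breaking bonds in the imaginary mode, and H7-C7 makes up 47% of the stretching of the two forming and breaking bonds in the imaginary mode.

Next come the two bonds to the moving hydrogen. The bond to the methyl carbon starts from H7-C7 at 1.10 Å at the reactant end of the path and reaches H7-C7 at 1.40 Å at the transition state. The forecast of 1.42 Å for H7-C7 came out 0.02 Å too long, which counts as a hit. On the oxygen side, the optimised structure has H7-O8 at 1.22 Å. The forecast of 1.22 Å for H7-O8 came out exactly right, which counts as a hit. The same bond then settles at H7-O8 at 0.97 Å at the product end of the path.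

Electronic structure is the remaining question. The charges are IAO charges and the bond orders are of Wiberg's kind, in the IAO basis, at B3LYP-D3(BJ)/def2-SVP. At the hydrogen, the computed pair is a charge of 0.15 e on H7 at the reactant end of the path and a charge of 0.27 e on H7 at the transition state. The carbon terminus pairs a charge of -0.39 e on C7 at the reactant end of the path with a charge of -0.46 e on C7 at the transition state. The oxygen terminus pairs a charge of -0.41 e on O8 at the reactant end of the path with a charge of -0.43 e on O8 at the transition state.

In the chain between the termini, the saddle point has a C7-C6 bond order of 1.37, a C9-C3 bond order of 1.37 and a C6-C9 bond order of 1.35. The carbon-oxygen bond of the chain comes with a C3-O8 bond order of 1.38. The moving hydrogen itself is bound through an H7-C7 bond order of 0.42 and an H7-O8 bond order of 0.44. How far have these two bonds come? H7-C7 has covered 58% of the way to its product bond order, and H7-O8 has covered 54% of the way to its product bond order. At the transition state, H7-C7 and H7-O8 are about equally far along. On average the two forming and breaking bonds stand at 56% of their change in bond order at the transition state. The blind forecast that the transition state would be late does not hold: the saddle point is central.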